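`c1ccc([N+:6](=[CH2:2])[O-:4])cc1.CO[CH:3]=[CH2:1]`

The phenyl ring sits on N6, and N6 also carries O4 and, through a double bond, the methylene carbon C2. Formal charges stand on this unit: plus on N6, minus on O4. C2 bears two hydrogens and no other group. The partner molecule has a methoxy group on C3, while C1 is a methylene end, joined to C3 by a double bond. The two molecules are `C=[N+]([O-])c1ccccc1` and `C=COC`, and the reaction as drawn is `c1ccc([N+:6](=[CH2:2])[O-:4])cc1.CO[CH:3]=[CH2:1]>>CO[C@H:3]1[CH2:2][N:6](c2ccccc2)[O:4][CH2:1]1`.

The step drawn here, read from left to right, is a 1,3-dipolar cycloaddition of a nitrone to an alkene.

Three atoms in a row, C2, N6 and O4, meet two atoms, C3 and C1. In the drawing, C2-C3 forms and O4-C1 forms. A ring of five atoms closes: O4, N6, C2, C3 and C1. In this ring N6 keeps the phenyl ring and C3 keeps the methoxy group, and the formal charges on N6 and O4 are gone. C2-N6 drops to a single bond. C3-C1 drops to a single bond as well.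

The transition state taken up here is the endo one, with methoxy as the reference group, and its reacting atoms form a ring of five. The drawing stops there, and the calculation has to take over.

The setting, unless another is named: electronic energy, B3LYP-D3(BJ)/def2-SVP, the gas phase, with a barrier measured from the complex of the two partners. By bond order is meant the Wiberg bond order in the IAO basis.

The four atoms to look at are C2, C3, O4 and C1. How far apart do C2 and C3 stand, and O4 and C1, on the way up?

At 25% of the stretch of the path in which the bonds change, the electronic energy at B3LYP-D3(BJ)/def2-SVP in the gas phase is 11.0 kcal/mol above the complex of the two partners, with C2-C3 at 2.41 Å (bond order 0.14), O4-C1 at 2.40 Å (0.12).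

Where does the transition state lie?

The transition state is reached at 49% of the stretch of the path in which the bonds change.

How high does it stand?

The calculation finds a 16.6 kcal/mol barrier above the complex of the two partners, in electronic energy at B3LYP-D3(BJ)/def2-SVP in the gas phase. Beside it stands a 21.5 kcal/mol barrier above the complex of the two partners, in electronic energy at ωB97M-V/def2-TZVP//B3LYP-D3(BJ)/def2-SVP in the gas phase.

How far have the two forming bonds come at that point?

The two forming bonds have made 40% of their change in bond order at the transition state, on average: by that measure (under 40% early, over 60% late) it is central; where it lies on the way, in per cent of the stretch, is another measure. Along the path the bonds change in one stage.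

What do C2-C3 and O4-C1 look like on the far side of the barrier?

At 98% of the stretch of the path in which the bonds change, the electronic energy at B3LYP-D3(BJ)/def2-SVP in the gas phase is 15.0 kcal/mol below the complex of the two partners, with C2-C3 at 1.58 Å (bond order 0.94), O4-C1 at 1.59 Å (0.87). From the point at 98% of that stretch the energy has 8.9 kcal/mol yet to fall to the minimum at the product end of the path. The step has a reaction energy of -23.9 kcal/mol between the minima at the two ends of the path, in electronic energy at B3LYP-D3(BJ)/def2-SVP in the gas phase.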